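The drawing comes first: `c1cc(OCC)ccc1/C=C/c1cc(=O)[c:9](c[nH]1)[O-:3].[CH3:1][Br:6]>>c1cc(OCC)ccc1/C=C/c1[nH]c[c:9]([O:3][CH3:1])c(c1)=O.[Br-:6]`.

At first sight the forecaster pictured O3 attacking C1 from behind and expelling bromide. The step is a displacement of halide from an alkyl halide by an aryloxide.

What can be read off the structures? O3 bears the negative charge and is bonded to C9 of a ring of six atoms. That ring also holds a carbonyl group and a nitrogen bearing hydrogen. The bond O3-C1 forms and C1-Br6 breaks, and bromide leaves as the anion.

How high should the barrier be? The forecaster judged O3 a weak nucleophile for a bare anion. It reasoned that the charge on O3 would be shared with the ring carbonyl oxygen and the conjugated ring, but it was mistaken about the carbonyl, which is cross-conjugated and cannot take that charge by resonance. The styryl arm with its ethoxy group was thought to spread that charge a little further. The forecaster argued that a good leaving group and an exposed methyl carbon should keep the intrinsic barrier down, but that the charge would have to gather on O3 in the transition state.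

What should the two changing bonds look like at the transition state? The forecaster reasoned that a stabilized anion would make the reaction less exothermic than a hard alkoxide would. It concluded that the transition state should then lie somewhat later. It expected C1-Br6 to be stretched and O3-C1 to be long compared with the same bond in the product ether.

Structures and energies were computed with a neural network potential named OrbMol v2. Barriers start from the complex of both partners, as gas-phase free energy (low modes after Grimme, 1 atm and 298 K), where nothing else is named.

How large is the barrier? The computation returns an 11.7 kcal/mol barrier. The blind forecast of 15.5 kcal/mol for the barrier proved 3.8 kcal/mol too high. One initial conformer underlies the barrier.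

What does the saddle point look like around C1? The geometry there has an angle O3-C1-Br6 of 178° at the saddle.

How much bonding do the atoms around C1 and O3 show? GFN2-xTB supplied both the charges and the Wiberg bond orders. The computed structure shows O3-C1 with a bond order of 0.31 in the transition state, C1-Br6 with a bond order of 0.60 and C9-O3 with a bond order of 1.37.

What of the breaking bond in ångström? The optimised geometries give C1-Br6 measuring 1.97 Å at the path's start and C1-Br6 measuring 2.30 Å at the transition state. On this length, the forecast of 2.30 Å for C1-Br6 turned out right to the printed digit.

And the bond that forms between O3 and C1? The computed structures have O3-C1 measuring 1.41 Å at the product end and O3-C1 measuring 2.05 Å at the transition state. The guess of 1.98 Å for O3-C1 ended up 0.07 Å too short. The potential approximates ωB97M-V with def2-TZVPD.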